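Start at the reactant end of the path, with every bond still as drawn on the left: `C[S:6]C.N#Cc1cccc([C:1](=[O:8])[O:3][OH:7])c1>>C[S:6](C)=[O:7].N#Cc1cccc([C:1]([OH:8])=[O:3])c1`. As drawn, from left to right, this step is an oxidation of a sulfide or thiophene at sulfur by a peracid.

Left side. The sulfide `C[S:6]C` is a small molecule: S6 carries two methyl groups, and those are its two substituents. The peracid `N#Cc1cccc([C:1](=[O:8])[O:3][OH:7])c1` has its reacting atoms in a chain. C1 holds a double bond to O8 and a single bond to O3, O3 is joined to O7, and O7 carries H7. C1 also bears a benzene ring, and that ring has a cyano group meta to the ring carbon holding C1. The cyano group is attached to the ring, and none of its atoms takes part in a bond that changes. So the groups at the reacting atoms are the two methyls on S6 and the cyano-substituted ring on C1.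

Right side. The sulfoxide `C[S:6](C)=[O:7]` has S6 doubly bonded to O7, with its two methyl groups still in place. The carboxylic acid `N#Cc1cccc([C:1](=[O:3])[OH:8])c1` has C1 doubly bonded to O3 and singly bonded to O8, and O8 now carries the former H7. The ring and its cyano group are unchanged.

Now read across the arrow, atom by atom. S6-O7 forms, a new bond at sulfur. O7-O3 breaks, so O7 passes from the peracid to the sulfur atom. O7-H7 breaks and H7-O8 forms, so H7 moves from one oxygen of the peracid to another. O3-C1 rises to a double bond and C1-O8 drops to a single bond, so the two oxygens on C1 swap roles: O3 starts as the bridging oxygen and ends as the carbonyl oxygen, and O8 goes the opposite way. That makes two bonds that form, two that break and two that change order. All of these changes belong to this one step, and the path runs from its saddle point down to both ends.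

At B3LYP-D3(BJ)/def2-SVP in the gas phase: electronic energies, counted from the complex of the two partners; a bond's progress is the share made of its change in Wiberg bond order between the path's two ends. This step's barrier is 11.1 kcal/mol and its reaction energy -46.5 kcal/mol. At the saddle point S6-O7 measures 2.19 Å (bond order 0.42), H7-O8 measures 1.73 Å (bond order 0.12), O7-H7 measures 1.00 Å (bond order 0.74) and O7-O3 measures 1.79 Å (bond order 0.53). The 74 steps of its class, computed alike, have a median of 26% for how far the four forming and breaking bonds have come at the saddle point, and eight of ten lie between 22% and 32%; here it is 24% on the mean: this step lies inside that span. Halved at the median of their reaction energies, -41.7 kcal/mol, these steps show a median of 24% at the saddle points of the more downhill half and of 28% in the other half: in this class the bonds have come less far at the saddle points of the more downhill steps; this step is of the more downhill half. Three classes computed alike, in the order of their median reaction energies, each with that median and with the median of how far the bonds have come at its saddle points: this step's own class, 74 steps: -41.7 kcal/mol, 26%; 90 steps of the kind a [3,3]-sigmatropic rearrangement of an allylic imidate to an amide (the Overman type): -19.1 kcal/mol, 45%; 45 steps of the kind a 1,3-silyl shift of an allylsilane: +4.2 kcal/mol, 52%. In this step's class the bonds have come within 6 points of the class's median in eight of ten or more of the steps: so much to allow for on a next step of the class; less far the more downhill that next step is. Oxidised sulfur needs a larger basis than def2-SVP. For steps of this kind the more reliable ωB97M-V/def2-TZVP puts the reaction energy about 10 kcal/mol lower than B3LYP-D3(BJ)/def2-SVP does, which would make it about -56 kcal/mol for this step. At ωB97M-V/def2-TZVP the median reaction energy for this step's class would be about -52 kcal/mol in place of -41.7 kcal/mol.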